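The structures of `CO[C:4]([O:9][C@H:5](C)[CH:8]=[CH2:3])=[CH2:7]>>CO[C:4](=[O:9])[CH2:7][CH2:3]/[CH:8]=[CH:5]/C` already show which groups sit on the reacting atoms. C4 carries a methoxy group and the oxygen O9, and a double bond joins it to the methylene end C7. O9 links C4 to C5, a stereocentre that bears a methyl group and one hydrogen. Next to C5 stands C8, the inner carbon of a vinyl group, and the methylene end of that vinyl group is C3. Read along the backbone, C7, C4, O9, C5, C8 and C3 make a chain of six atoms with a double bond at each end, and the two outer carbons of the chain, C7 and C3, are the pair that share no bond in the reactant.

The product side names what has to happen. C7-C3 forms, which joins the two methylene ends into a two-carbon link. O9-C5 breaks, which cuts the chain at its middle. C4-O9 rises to a double bond and C7-C4 drops to a single bond, so C4 becomes the carbonyl carbon of a methyl ester, with the methoxy group still in place. C5-C8 rises to a double bond and C8-C3 drops to a single bond, so the alkene now stands between C8 and C5. That alkene is drawn trans, with the methyl group on C5 at one end and the chain through C3 at the other, and C5 is a stereocentre no longer. All of these changes belong to one step. At its saddle point the reacting atoms form a ring of six atoms with the shape of a boat. How high does that saddle point lie?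

Energies are electronic, at B3LYP-D3(BJ)/def2-SVP; the barrier is counted from the minimum at the reactant end of the path; each number in a solvent rests on single points at the gas-phase geometries and is set against the gas phase; 0.5 kcal/mol or less counts as about the same. The calculation gives this step a barrier of 18.9 kcal/mol in the gas phase. Acetonitrile lowers the barrier by 0.8 kcal/mol in the conductor-like model and lowers it by 0.7 kcal/mol in SMD. Toluene lowers the barrier by 0.4 kcal/mol in the conductor-like model and lowers it by 0.6 kcal/mol in SMD: the first counts as about the same as in the gas phase. In the conductor-like model the barrier comes out about the same in acetonitrile and in toluene: 0.4 kcal/mol apart. The charges are IAO charges. The labelled atoms are the five carbons C3, C4, C5, C7 and C8 and the oxygen O9 of the chain as drawn, at which C7-C3 forms, O9-C5 breaks, C4-O9 and C5-C8 rise to double bonds, and C7-C4 and C8-C3 drop to single bonds. Signs aside, the labelled atoms bear about as much charge at the transition state as at the reactant end of the path. In every 100 steps computed alike whose labelled atoms bear about as much charge, signs aside, at the transition state, acetonitrile in the conductor-like model lowers the barrier in 51, raises it in 16 and leaves it about the same in 33: this step belongs to the 51 with the lower barrier; in SMD acetonitrile lowers this step's barrier.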